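What can be read off `N#C[CH2:5]/[CH:7]=[CH:8]\[CH:6]=[CH2:2]` before any energy is asked for? C5 carries the cyano group and the hydrogen H5, and it is joined to C7. From C7 the chain runs over C8 and C6 to the methylene end C2. C7-C8 and C6-C2 are drawn as double bonds, C5-C7 and C8-C6 as single bonds. In the product `N#C/[CH:5]=[CH:7]\[CH:8]=[CH:6]/[CH3:2]` the former H5 sits on C2, which has become a methyl carbon. H5-C5 breaks and H5-C2 forms. C5-C7 rises to a double bond and C8-C6 rises to a double bond. C7-C8 drops to a single bond, and C6-C2 drops to a single bond. The cyano group now stands at the end of the shifted diene.

A sceptic wants to know what a barrier for this hydrogen transfer refers to. The convention comes before any number: the level is B3LYP-D3(BJ)/def2-SVP in the gas phase and the energies are given in electronic energy, unless something else is named; a barrier is counted from the reactant at its lowest located minimum. The saddle point and the minima on both sides were optimised at that level, and every other level is a single point on those structures.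

How far does the number depend on the level that is named with it? What does leaving out the dispersion term do? Here in electronic energy in the gas phase, the change from B3LYP-D3(BJ)/def2-SVP to B3LYP/def2-SVP//B3LYP-D3(BJ)/def2-SVP raises the barrier, counted from the reactant at its lowest located minimum, by 2.2 kcal/mol. What does the other hybrid in the same basis set do? The single points say that in electronic energy in the gas phase, the change from B3LYP-D3(BJ)/def2-SVP to PBE0-D3(BJ)/def2-SVP//B3LYP-D3(BJ)/def2-SVP lowers the barrier, counted from the reactant at its lowest located minimum, by 1.8 kcal/mol. And with the triple-zeta basis set? In that case in electronic energy in the gas phase, the change from B3LYP-D3(BJ)/def2-SVP to PBE0-D3(BJ)/def2-TZVP//B3LYP-D3(BJ)/def2-SVP moves the barrier, counted from the reactant at its lowest located minimum, by 0.6 kcal/mol, which counts as about the same. The remaining level is a range-separated one, and in electronic energy in the gas phase, the change from B3LYP-D3(BJ)/def2-SVP to ωB97X-D/def2-TZVP//B3LYP-D3(BJ)/def2-SVP raises the barrier, counted from the reactant at its lowest located minimum, by 4.1 kcal/mol.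

Only now the heights themselves, in the same order of levels: on the geometries optimised at B3LYP-D3(BJ)/def2-SVP, the saddle point's and those of the minima on both sides, the barrier in electronic energy above the reactant at its lowest located minimum in the gas phase comes to 32.7 kcal/mol at B3LYP-D3(BJ)/def2-SVP, 34.8 kcal/mol at B3LYP/def2-SVP, 30.9 kcal/mol at PBE0-D3(BJ)/def2-SVP, 32.1 kcal/mol at PBE0-D3(BJ)/def2-TZVP and 36.8 kcal/mol at ωB97X-D/def2-TZVP.

What is known of the two sides of the step? At the geometry's own level the calculation finds a reaction energy of -7.3 kcal/mol in electronic energy between the separate, relaxed molecules of the two sides at B3LYP-D3(BJ)/def2-SVP in the gas phase. The single point next in the order has a reaction energy of -7.2 kcal/mol in electronic energy between the separate, relaxed molecules of the two sides at B3LYP/def2-SVP//B3LYP-D3(BJ)/def2-SVP in the gas phase. Then comes a reaction energy of -7.3 kcal/mol in electronic energy between the separate, relaxed molecules of the two sides at PBE0-D3(BJ)/def2-SVP//B3LYP-D3(BJ)/def2-SVP in the gas phase. The fourth level yields a reaction energy of -6.7 kcal/mol in electronic energy between the separate, relaxed molecules of the two sides at PBE0-D3(BJ)/def2-TZVP//B3LYP-D3(BJ)/def2-SVP in the gas phase. The series closes with a reaction energy of -5.5 kcal/mol in electronic energy between the separate, relaxed molecules of the two sides at ωB97X-D/def2-TZVP//B3LYP-D3(BJ)/def2-SVP in the gas phase.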